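A: Start from the reactant as drawn, `C=[C:3](N)[N:6](C)[N:2](C)[NH2:7]`. C3 is one end of a terminal double bond; it bears an amino group and is bonded to N6. N6 carries a methyl group and is bonded to N2, which has a methyl group of its own and is bonded to N7. N7 is the end of the chain of three nitrogens, and H7 is one of its two hydrogens.

B: And the products?

A: Two fragments, `[H]/[N:7]=[N+:2](/C)[N-:6]C` and `C=[CH:3]N`. N6-C3 breaks, N7-H7 breaks, and C3-H7 forms. H7 passes from the end of the nitrogen chain to the carbon that N6 leaves.

B: What does the nitrogen fragment look like once it is free?

A: As drawn, N6 has a formal negative charge, N2 a formal positive one, and N2-N7 rises to a double bond. The methyl groups stay where they were. The other fragment keeps its double bond and its amino group.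

B: Which atoms take part at the saddle point?

A: C3, N6, N2, N7 and H7. At the saddle point the reacting atoms form a ring of five atoms.

B: Then the open questions. How high is the barrier where the geometry was found? What do the other levels give on the same structures?

A: The convention comes before any energy: what follows is electronic energy at B3LYP-D3(BJ)/def2-SVP in the gas phase wherever nothing else is named, with each barrier counted from the minimum at the reactant end of the path. For the climb to the saddle point the calculation finds a 58.6 kcal/mol barrier in electronic energy above the minimum at the reactant end of the path at B3LYP-D3(BJ)/def2-SVP in the gas phase.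

B: And the far end of the path?

A: The two fragments lie at a 13.0 kcal/mol reaction energy in electronic energy between the minima at the two ends of the path at B3LYP-D3(BJ)/def2-SVP in the gas phase.

B: Take the dispersion term away. What is left?

A: Single points then yield a 58.5 kcal/mol barrier in electronic energy above the minimum at the reactant end of the path at B3LYP/def2-SVP//B3LYP-D3(BJ)/def2-SVP in the gas phase. As for the term itself, at B3LYP-D3(BJ)/def2-SVP, in electronic energy, the D3(BJ) dispersion term moves the barrier, counted from the minimum at the reactant end of the path, by 0.1 kcal/mol, which counts as about the same.

B: Next level, then.

A: Computed there, the step has a 65.9 kcal/mol barrier in electronic energy above the minimum at the reactant end of the path at M06-2X/def2-TZVP//B3LYP-D3(BJ)/def2-SVP in the gas phase. Against the geometry's own level, in electronic energy in the gas phase, the change from B3LYP-D3(BJ)/def2-SVP to M06-2X/def2-TZVP//B3LYP-D3(BJ)/def2-SVP raises the barrier, counted from the minimum at the reactant end of the path, by 7.3 kcal/mol.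

B: Its reaction energy?

A: This level has a 16.5 kcal/mol reaction energy in electronic energy between the minima at the two ends of the path at M06-2X/def2-TZVP//B3LYP-D3(BJ)/def2-SVP in the gas phase.

B: One level remains.

A: For it the result is a 65.4 kcal/mol barrier in electronic energy above the minimum at the reactant end of the path at ωB97M-V/def2-TZVP//B3LYP-D3(BJ)/def2-SVP in the gas phase, beside a 16.0 kcal/mol reaction energy in electronic energy between the minima at the two ends of the path at ωB97M-V/def2-TZVP//B3LYP-D3(BJ)/def2-SVP in the gas phase.

B: And its shift?

A: Here, in electronic energy in the gas phase, the change from B3LYP-D3(BJ)/def2-SVP to ωB97M-V/def2-TZVP//B3LYP-D3(BJ)/def2-SVP raises the barrier, counted from the minimum at the reactant end of the path, by 6.8 kcal/mol.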